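Bonds to make and break in `[CH2:2]=[O+:3][O-:8].CC(=O)OC[CH:6]=[C:7](C)C>>CC(=O)OC[C@@H:6]1[O:8][O:3][CH2:2][C:7]1(C)C`: C2-C7 and O8-C6 are the two new ones on the right. C2-O3 drops to a single bond and C7-C6 drops to a single bond. As drawn, from left to right, this step is a 1,3-dipolar cycloaddition of a carbonyl oxide to an alkene.

The left side holds two molecules. The carbonyl oxide `[CH2:2]=[O+:3][O-:8]` is a chain of three heavy atoms: C2 is its methylene end, O3 in the middle carries the formal plus charge, and O8 at the other end carries the formal minus charge. The alkene `CC(=O)OC[CH:6]=[C:7](C)C` has its double bond between C6 and C7. C6 bears one hydrogen and the acetoxymethyl group, an acetate ester joined through a methylene carbon. C7 bears two methyl groups and has no hydrogen.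

The right side holds one molecule, `CC(=O)OC[C@@H:6]1[O:8][O:3][CH2:2][C:7]1(C)C`, a neutral five-membered ring of C6, O8, O3, C2 and C7, in which the two oxygens sit next to each other. The formal charges on O3 and O8 are gone. The methylene carbon C2 has become a ring carbon through its new bond to C7, and C7, with its two methyl groups, is now a quaternary carbon. C6, with its new bond to O8, is a stereocentre, drawn here as one configuration.

Geometries, harmonic frequencies and energies are all computed at B3LYP-D3(BJ)/def2-SVP in the gas phase; in this class two molecules become one; both reaction energies are taken between the separate, relaxed molecules of the two sides, the reactant side's energy being taken off the product side's; free energies are for ideal gases at 298.15 K, each species at 1 atm. For this step the calculation gives a reaction energy of -65.5 kcal/mol in electronic energy and of -46.9 kcal/mol in free energy: its correction is +18.6 kcal/mol. By itself the entropy term is +14.9 kcal/mol: of two molecules' translation and rotation only one molecule's is left in the product; the remaining +3.7 kcal/mol of the correction comes from zero-point energy and thermal enthalpy. Across all classes, over 22,021 computed steps in which two molecules become one (none larger than 28 non-hydrogen atoms), the median of the corrections is +18.1 kcal/mol and four in five fall between +16.1 kcal/mol and +19.7 kcal/mol; for a step whose class is not counted, that gives: electronic reaction energy plus 18.1 kcal/mol, margin 2.0 kcal/mol. That count is mostly of cycloadditions, though, and a whole class of any kind can lie outside its margin, often at about 15 kcal/mol. Narrowed to this class (241 counted steps) the median correction is +17.9 kcal/mol and four in five fall between +17.2 kcal/mol and +18.6 kcal/mol; the step told here stands at the upper end of that range. To estimate the reaction energy in free energy of a further step of this class, add 17.9 kcal/mol to its electronic reaction energy and allow 0.7 kcal/mol, as far as that range reaches from the median; both margins are on the correction between the two kinds of energy, neither on the level's own error. For this step the coarser estimate is -47.4 kcal/mol, the computed value -46.9 kcal/mol: 0.5 kcal/mol away, inside the coarser rule's margin of 2.0 kcal/mol. Worked with the class's median, -65.5 kcal/mol plus 17.9 kcal/mol comes to -47.6 kcal/mol, 0.7 kcal/mol from the computed -46.9 kcal/mol, inside the class's margin of 0.7 kcal/mol; of the two the rule by the count of molecules lands nearer.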